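In `C[CH2:6][OH:1]`, C6 bears a methyl group and H6, and the hydroxyl oxygen O1 on C6 bears H1. In `Brc1ccc(C[CH:4]=[O:3])cc1`, C4 is an aldehyde carbon: it is doubly bonded to O3, bears one further hydrogen, and stands next to a methylene group that links it to a benzene ring with bromine para to that link. The reaction as drawn is `C[CH2:6][OH:1].Brc1ccc(C[CH:4]=[O:3])cc1>>C[CH:6]=[O:1].Brc1ccc(C[CH2:4][OH:3])cc1`. As drawn, from left to right, this step is an uncatalysed transfer of two hydrogens from an alcohol to a carbonyl group. H6 moves from C6 to C4, so H6-C6 breaks and H6-C4 forms. H1 moves from O1 to O3, so O1-H1 breaks and H1-O3 forms. C6-O1 rises to a double bond, and C4-O3 drops to a single bond.

The forecaster reasoned that C4 would have to accept H6 from a poor donor with no metal, acid or base to help. It judged that the aryl group and the bromine would hardly change that picture. The forecaster reasoned that H1-O3 would change before H6-C4 because H1 would cross a short distance between two oxygens. It thought that partial alkoxide character on O1 would then make C6 a better donor of H6. It reasoned that exchanging one primary alcohol and aldehyde for another would leave the energy nearly unchanged, so the transition state should be central. The forecaster expected one transition state with no intermediate, so the path should run in one stage.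

Along the path, unless something else is named, barriers are counted from the complex of the two partners and given in electronic energy, in the gas phase, at B3LYP-D3(BJ)/def2-SVP. The bond orders are of Wiberg's kind, in the IAO basis. Where does the transition state lie? The transition state is reached at 50% of the stretch of the path in which the bonds change. Attention goes to H6 and H1 there: 50% into the stretch of the path in which the bonds change, the electronic energy at B3LYP-D3(BJ)/def2-SVP in the gas phase stands at 31.0 kcal/mol above the complex of the two partners; H6-C4 is 1.33 Å long (bond order 0.47), H1-O3 is 1.21 Å long (0.42), H6-C6 is 1.35 Å long (0.45), O1-H1 is 1.18 Å long (0.45). The height of this saddle point comes out as a 34.8 kcal/mol barrier at ωB97M-V/def2-TZVP//B3LYP-D3(BJ)/def2-SVP in the gas phase, in electronic energy, above the complex of the two partners. The path's own profile has a 31.0 kcal/mol barrier at B3LYP-D3(BJ)/def2-SVP in the gas phase, in electronic energy, above the complex of the two partners. The blind forecast of 37.0 kcal/mol for the barrier in electronic energy above the complex of the two partners at B3LYP-D3(BJ)/def2-SVP in the gas phase proved 6.0 kcal/mol too high. On the position of the saddle point, the blind forecast that the transition state would be central holds: at the transition state the four forming and breaking bonds stand, on average, at 50% of their change in bond order; under 40% counts as early and over 60% as late, so it is central; the per cent of the stretch measures something else, the place on the way. At the transition state, H6-C4, H1-O3, H6-C6 and O1-H1 are about equally far along. The blind forecast that H1-O3 would change before H6-C4 along the path stays open: the calculation does not settle it.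

H6 and H1 leave C6 and O1 in this step. For these atoms, the calculation then shows that 96% into the stretch of the path in which the bonds change, the electronic energy at B3LYP-D3(BJ)/def2-SVP in the gas phase stands at 12.8 kcal/mol above the complex of the two partners; H6-C4 is 1.11 Å long (bond order 0.88), H1-O3 is 0.98 Å long (0.76), H6-C6 is 1.85 Å long (0.06), O1-H1 is 1.62 Å long (0.11). At 96% of that stretch the path is not yet at its end: the energy there lies 12.8 kcal/mol above the minimum at the product end of the path. The whole path has a 0.0 kcal/mol reaction energy at B3LYP-D3(BJ)/def2-SVP in the gas phase, in electronic energy, between the minima at the two ends of the path. The blind forecast that the path would run in one stage holds: the path runs in one stage.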